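Notes to self on the ring opening of `[H]/N=[C:4]1\[N-:2][CH2:9][N@H+:1]1N`. Only one bond has to go: N1-C9 breaks. No new bond is needed. What remains is a reshuffle of the neighbours as drawn: C9-N2 rises to a double bond, and the product is the open chain `[H]/N=[C:4](\[N:2]=[CH2:9])[NH:1]N`. In the drawn reactant N1 carries the positive formal charge and N2 the negative one, and both charges are gone in the drawn product. N1 keeps its hydrogen and its amino group throughout, and the exocyclic imine on C4 is drawn the same on both sides.

At the saddle point the reacting atoms form a ring of four atoms, namely N1, C4, N2 and C9.

The saddle point and the minima on both sides of it were optimised at B3LYP-D3(BJ)/def2-SVP; every other level named below is a single point on those geometries. Convention for everything that comes next: barriers are counted from the minimum at the reactant end of the path; unless something else is named they are given in electronic energy, in the gas phase, at B3LYP-D3(BJ)/def2-SVP.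

Questions to keep open while reading. How high is the climb for cutting N1-C9? How much does that number move when the level changes? What does the dispersion term do to it?

Barriers: on the geometries optimised at B3LYP-D3(BJ)/def2-SVP, the saddle point's and those of the minima on both sides, the barrier in electronic energy above the minimum at the reactant end of the path in the gas phase comes to 8.6 kcal/mol at B3LYP-D3(BJ)/def2-SVP, 8.4 kcal/mol at B3LYP/def2-SVP, 12.6 kcal/mol at M06-2X/def2-TZVP and 11.7 kcal/mol at ωB97M-V/def2-TZVP.

Reaction energies, kept in their own paragraph. The geometry's own level yields a reaction energy of -37.6 kcal/mol in electronic energy between the minima at the two ends of the path at B3LYP-D3(BJ)/def2-SVP in the gas phase. With the dispersion term taken out there is a reaction energy of -38.0 kcal/mol in electronic energy between the minima at the two ends of the path at B3LYP/def2-SVP//B3LYP-D3(BJ)/def2-SVP in the gas phase. Next in line comes a reaction energy of -34.7 kcal/mol in electronic energy between the minima at the two ends of the path at M06-2X/def2-TZVP//B3LYP-D3(BJ)/def2-SVP in the gas phase. The remaining level has a reaction energy of -34.5 kcal/mol in electronic energy between the minima at the two ends of the path at ωB97M-V/def2-TZVP//B3LYP-D3(BJ)/def2-SVP in the gas phase.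

Now the shifts against the geometry's own level, same order of levels. On dispersion: at B3LYP-D3(BJ)/def2-SVP, in electronic energy, the D3(BJ) dispersion term moves the barrier, counted from the minimum at the reactant end of the path, by 0.2 kcal/mol, which counts as about the same. Then going from B3LYP-D3(BJ)/def2-SVP to M06-2X/def2-TZVP//B3LYP-D3(BJ)/def2-SVP, in electronic energy in the gas phase, raises the barrier, counted from the minimum at the reactant end of the path, by 4.0 kcal/mol. Finally, going from B3LYP-D3(BJ)/def2-SVP to ωB97M-V/def2-TZVP//B3LYP-D3(BJ)/def2-SVP, in electronic energy in the gas phase, raises the barrier, counted from the minimum at the reactant end of the path, by 3.1 kcal/mol.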